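`COC[C:2]#[N+:5][CH-:1][C:3](C)=[O:8]>>COC[c:2]1[n:5][cH:1][c:3](C)[o:8]1`

`C[C:3](=[O:8])[CH-:1][N+:5]#[C:2]C1OCCO1>>C[c:3]1[o:8][c:2](C2OCCO2)[n:5][cH:1]1`

The pair shown is made of two reactions of a single class: each time, from left to right as drawn, a ring closure of a C-acyl nitrile ylide to an oxazole.

The single change between the two structures is the group on C2: a methoxymethyl group in the methoxymethyl member, a 1,3-dioxolan-2-yl group in the 1,3-dioxolan-2-yl member. On the left-hand side of each reaction stands one molecule, a nitrile ylide. Its C2 is triply bonded to N5, which bears the formal positive charge; N5 is joined to C1, which bears the formal negative charge; C1 is joined to the carbonyl carbon C3, and C3 is double-bonded to O8. On the right-hand side of each reaction stands one uncharged molecule, an oxazole, whose five-membered ring is made of C2, N5, C1, C3 and O8. In both members the right-hand side has a bond that the left-hand side has not: C2-O8, which closes the ring. No bond between two atoms is gone. C3-O8 drops to a single bond, C1-C3 rises to a double bond, and C2-N5 goes from a triple to a double bond. The changed group sits directly on C2 on each side, on an atom whose bonds change: in the methoxymethyl member through its methylene carbon, in the 1,3-dioxolan-2-yl member through the ring carbon that carries both ring oxygens.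

The structures of reactants and products were optimised once, at B3LYP-D3(BJ)/def2-SVP, and their harmonic frequencies come from that level too; right-hand side less left-hand side, taken between the reactant and the product, each at its lowest located minimum: that is either member's reaction energy; two reaction energies within 1.0 kcal/mol of each other are too close to call; otherwise the more negative one is named as the lower; neither the level nor the medium changes: each number is a reaction energy at B3LYP-D3(BJ)/def2-SVP in the gas phase; zero-point correction means adding, for each molecule, the energy that its harmonic vibrations keep at absolute zero.

The methoxymethyl member's reaction energy in electronic energy amounts to -36.5 kcal/mol, the 1,3-dioxolan-2-yl member's to -38.9 kcal/mol; the difference comes to 2.4 kcal/mol, and the lower value belongs to the 1,3-dioxolan-2-yl member.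

The reaction energies in the zero-point-corrected energy are -34.1 kcal/mol (the methoxymethyl member) and -36.5 kcal/mol (the 1,3-dioxolan-2-yl member); the 1,3-dioxolan-2-yl member's reaction energy is the lower of the two, by 2.4 kcal/mol.

Subtracting the methoxymethyl member's reaction energy from the 1,3-dioxolan-2-yl member's gives the energy of a formal exchange: the 1,3-dioxolan-2-yl member's reaction forwards, the methoxymethyl member's backwards.

The step from electronic energy to the zero-point-corrected energy changes the reaction energy of the methoxymethyl member by +2.4 kcal/mol and that of the 1,3-dioxolan-2-yl member by +2.4 kcal/mol: the difference stays at -2.4 kcal/mol, the same to the tenth.

The count for this class covers 40 pairs built from 41 reactions: by size, reaction energies shift by 2.4 kcal/mol in the median and differences change by 0.1 kcal/mol; eight in ten differences change by no more than 0.2 kcal/mol; for the 29 pairs that can be ranked in electronic energy, the ranking in the zero-point-corrected energy is the same in 29, reversed in none and too close to call in none; this pair was itself counted for the class.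

If a pair is a new one of this class, the difference in electronic energy serves as the estimate in the zero-point-corrected energy, to within 0.2 kcal/mol eight times out of ten; the ranking is kept in 29 of 29 ranked pairs; a difference changes by 0.1 kcal/mol in the median, a reaction energy on its own shifts by 2.4 kcal/mol: at least twice as much; what is measured is the change of the kind of energy, not the error of the harmonic treatment.

The rule holds exactly here: the difference is the same to the tenth at both settings; and the 1,3-dioxolan-2-yl member keeps the lower reaction energy from electronic energy to the zero-point-corrected energy.

How often such an estimate holds was counted on some computed cases of the class; for further cases it may hold less often.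

The electronic reaction energies are better taken from ωB97M-V/def2-TZVP, which on the same geometries gives -44.8 kcal/mol for the methoxymethyl member and -47.0 kcal/mol for the 1,3-dioxolan-2-yl member.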